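Let us write the step on the board: `[c:1]1c(N/N=C/c2ccccc2)c(N)c(nc1N(C(OCC)=O)C[CH:8]=[CH2:6])N>>N1(C[CH:8][CH2:6][c:1]2c1nc(c(c2N/N=C/c1ccccc1)N)N)C(OCC)=O`. Now look at what sits around the reacting atoms. C1 is a ring carbon that carries no hydrogen and has an open valence as drawn. One ring neighbour of C1 bears the hydrazone chain. The other bears the nitrogen that holds the ethyl carbamate group and the allyl group. C8 is the inner alkene carbon, joined to the methylene on that nitrogen, and C6 is the terminal methylene end. The ring also carries two amino groups. Between the two drawings, C6-C1 forms and C6-C8 becomes a single bond. In kind, the step is a closure of a six-membered ring by an aryl radical on an allyl group.

What would we expect from these structures? The forecaster reasoned that the unpaired electron at C1 lay in an in-plane orbital with strong s character and had no delocalisation to lose. A small intrinsic barrier should come with that, and the forming bond should be long at the saddle point. The three-atom tether would have to bring C6 up to C1 at some cost. The forecaster expected the amino and hydrazone groups to matter only modestly. It expected a barrier somewhat above that of a simple intermolecular aryl radical addition. The tether might compress the transition state slightly, but the forming bond should stay long.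

Let us take the alkene first: the computed reactant has C6-C8 at 1.32 Å at the path's reactant end. At the transition state we find C6-C1 measuring 2.32 Å at the saddle, next to C6-C8 measuring 1.35 Å at the saddle. The forecast of 2.30 Å for C6-C1 was 0.02 Å too short.

How high is this saddle point? For the energies, numbers mean gas-phase electronic energy, counted from the starting minimum. The source of both energies and geometries is a neural network potential named OrbMol v2. The climb comes out as a barrier of 4.9 kcal/mol. The blind guess of 8.0 kcal/mol for the barrier proved 3.1 kcal/mol too high. The path started from a single initial conformer.

And what do we have on the far side? The product has C6-C1 measuring 1.51 Å at the path's product end, beside C6-C8 measuring 1.49 Å at the product end of the path. The energy balance of the step is a -38.8 kcal/mol reaction energy, from the first minimum to the last. The potential approximates ωB97M-V/def2-TZVPD.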